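`COc1ccc([C:7]2=[CH:9][C@@H:1]3[O:2][C:6](=O)[C@@:11]2(F)[CH:4]=[CH:3]3)cc1>>O=[C:6]=[O:2].COc1ccc(-[c:7]2[c:11](F)[cH:4][cH:3][cH:1][cH:9]2)cc1`

`O=[C:6]1[O:2][C@@H:1]2[CH:3]=[CH:4][C@@:11]1(F)[CH:7]=[CH:9]2>>O=[C:6]=[O:2].F[c:11]1[cH:4][cH:3][cH:1][cH:9][cH:7]1`

The two reactions drawn here belong to one class: read from left to right, each is a retro-Diels-Alder loss of carbon dioxide from the bicyclic adduct of a 2-pyrone and an alkyne.

Both reactions start from the same cage and break it in the same way. The skeleton is a bicyclic lactone with two bridgehead carbons: C1, which carries a hydrogen, and C11, which carries the fluorine. Three bridges join them: the ester link through O2 and the carbonyl carbon C6, an alkene bridge through C3 and C4, and an alkene bridge through C7 and C9. Any two bridges make a six-membered ring.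

In the hydrogen member and the 4-methoxyphenyl member alike, two bonds break: C11-C6 and C1-O2. No new connection between atoms is made. O2-C6 rises to a double bond, and C6 leaves with O2 and its carbonyl oxygen as carbon dioxide. The six carbons C1, C3, C4, C11, C7 and C9 stay joined in their ring, which is drawn as a benzene ring in the product.

The one change is the group on C7. The hydrogen member has a hydrogen there. The 4-methoxyphenyl member has a benzene ring attached, with a methoxy group at the position opposite its link to C7. C7 stands at neither end of a breaking bond. It is bonded directly to C11, so the group sits next to a reacting atom. C1 is two bonds from C7, through C9.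

The hydrogen member gives fluorobenzene. The 4-methoxyphenyl member gives a fluorobenzene ring with the 4-methoxyphenyl group on the carbon next to the fluorine.

The two barriers have the same kind of zero: the reactant at its lowest located minimum; all barriers here are electronic energies in the gas phase; the energies at both levels rest on the geometries optimised at B3LYP-D3(BJ)/def2-SVP; gaps of 1.0 kcal/mol or less are left uncalled. At B3LYP-D3(BJ)/def2-SVP the calculation gives 11.8 kcal/mol for the 4-methoxyphenyl member and 13.1 kcal/mol for the hydrogen member; the gap is 1.3 kcal/mol, and the lower barrier is the 4-methoxyphenyl member's. The 4-methoxyphenyl member comes to a barrier of 10.4 kcal/mol at B3LYP-D3(BJ)/def2-TZVP, the hydrogen member to one of 11.7 kcal/mol, a gap of 1.3 kcal/mol with the 4-methoxyphenyl member as the lower. With the change of level the 4-methoxyphenyl member's barrier moves by -1.4 kcal/mol and the hydrogen member's by -1.4 kcal/mol: taken as the hydrogen member's barrier less the 4-methoxyphenyl member's, the gap is +1.3 kcal/mol before the change and after, the same to the tenth. With 329 pairs of 247 reactions of this class counted, the sizes of the moves have these medians: 1.6 kcal/mol for a barrier, 0.2 kcal/mol for a gap; for eight of ten gaps the move is 0.3 kcal/mol or less; of the 129 pairs whose gap is called at B3LYP-D3(BJ)/def2-SVP, the order at B3LYP-D3(BJ)/def2-TZVP is the same in 111, the reverse in none and too close to call in 18; this pair is among those counted. For a further pair of this class, the gap at B3LYP-D3(BJ)/def2-TZVP is usually found within 0.3 kcal/mol of the gap at B3LYP-D3(BJ)/def2-SVP; a barrier by itself moves by 1.6 kcal/mol in the median, at least twice as far as a gap (0.2 kcal/mol); the 0.3 kcal/mol comes from the spread of the gaps' moves and says nothing of the error of either level. The gap of this pair moves by 0.0 kcal/mol, which lies within the 0.3 kcal/mol that covers eight cases of ten; and the order stands: the lower barrier is the 4-methoxyphenyl member's at B3LYP-D3(BJ)/def2-SVP and at B3LYP-D3(BJ)/def2-TZVP.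

How often such an estimate holds was counted on some computed cases of the class; for further cases it may hold less often.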